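What can be read off the drawing, before any number? In `Cl/[CH:4]=[CH:6]/[CH:5]=[CH2:9].c1coc(C[CH:2]=[O:1])c1>>Cl[C@H:4]1[CH:6]=[CH:5][CH2:9][O:1][C@H:2]1Cc1ccco1` the chlorine sits on C4 of the diene `[CH2:9]=[CH:5]/[CH:6]=[CH:4]/Cl`, and C2, the carbonyl carbon of the aldehyde `[O:1]=[CH:2]Cc1ccco1`, carries one hydrogen and a methylene that bears the 2-furyl ring. C4-C2 and C9-O1 form, C2-O1, C4-C6 and C5-C9 drop to single bonds, and C5-C6 rises to a double bond, so a ring of six atoms closes with O1 inside it. The second aldehyde, `CN(C)C(=O)C[CH:2]=[O:1]`, meets the same diene and differs in one group: a dimethylcarbamoyl group stands on that methylene in place of the 2-furyl ring. The change therefore sits on neither reacting atom, but one carbon away from C2. Can a group at that distance reach the reacting bonds at all?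

The forecaster reasoned that the aldehyde would take the electrophilic role. It argued that the barrier should fall as the carbonyl became electron-poorer. The forecaster judged that the dimethylcarbamoyl group would drain charge from C2 through the methylene, and that the 2-furyl ring would withdraw little. The forecaster concluded that the dimethylcarbamoyl member would have the lower barrier, and it guessed the size of the gap.

What follows is electronic energy at ωB97M-V/def2-TZVP on geometries from B3LYP-D3(BJ)/def2-SVP in the gas phase, with each barrier counted from the separated molecules, wherever nothing else is named. Each member's transition state is the endo one; the exo paths are not compared here. As to the two members, the blind forecast that the dimethylcarbamoyl member would have the lower barrier does not hold: the barrier in electronic energy above the separated molecules at ωB97M-V/def2-TZVP//B3LYP-D3(BJ)/def2-SVP in the gas phase for the dimethylcarbamoyl member, 25.4 kcal/mol, is higher than that for the 2-furyl member, 24.3 kcal/mol. The blind forecast of 1.5 kcal/mol for the gap by which the dimethylcarbamoyl member would lie below the other, both barriers taken in electronic energy above the separated molecules at ωB97M-V/def2-TZVP//B3LYP-D3(BJ)/def2-SVP in the gas phase, came out 2.6 kcal/mol too large. Set member against member, the barrier in electronic energy above the separated molecules at ωB97M-V/def2-TZVP//B3LYP-D3(BJ)/def2-SVP in the gas phase of the 2-furyl member lies 1.1 kcal/mol below that of the dimethylcarbamoyl member.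

A gap alone says nothing about the transition states, so what has to be known next? The changed group stands beside C2, and the bond to ask about is C4-C2. The other new bond is C9-O1, and the charges on those four atoms belong to the same question. The charges are IAO charges and the bond orders are of Wiberg's kind, in the IAO basis, at B3LYP-D3(BJ)/def2-SVP. Atom by atom and bond by bond, the two members are about the same in the share of its change in bond order that C4-C2 has made, the share of its change in bond order that C9-O1 has made, the charge on C4, the charge on C9, the charge on C2 and the charge on O1, all at the transition state. And where on the path do the two saddle points stand? Here the transition state is central in both members. A sceptic also asks where the step ends, and in the calculation the reaction energy in electronic energy between the separate, relaxed molecules of the two sides at ωB97M-V/def2-TZVP//B3LYP-D3(BJ)/def2-SVP in the gas phase for the dimethylcarbamoyl member, -30.5 kcal/mol, and that for the 2-furyl member, -30.2 kcal/mol, are about the same. One more question remains: how far does the gap hang on the level of theory? The barrier in electronic energy above the separated molecules at B3LYP-D3(BJ)/def2-SVP in the gas phase for the dimethylcarbamoyl member, 19.4 kcal/mol, and that for the 2-furyl member, 18.8 kcal/mol, are about the same.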